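Bonds to make and break in `C[C:7]1=[CH:9][C:2](=O)[C@@:6]1(C)c1ccco1>>C/[C:7]([CH:9]=[C:2]=O)=[C:6](/C)c1ccco1`: C2-C6 breaks, and each bond drawn on the right joins atoms already bonded on the left. As drawn, from left to right, this step is an electrocyclic ring opening of a cyclobutenone to a vinylketene. C7-C6 rises to a double bond, C2-C9 rises to a double bond, and C9-C7 drops to a single bond. The left-hand molecule is a four-membered carbon ring carrying a ketone and one ring double bond. C2 is the ketone carbon. C9 carries one hydrogen and C7 one methyl group. C6 carries a methyl group and a furan ring, joined through the furan carbon next to the furan oxygen, and it is the stereocentre of the reactant, drawn as a single configuration. The right-hand molecule is open-chain, and C2 is now the central carbon of its ketene unit, with oxygen on one side and C9 on the other. C6 is an alkene carbon there, no longer a stereocentre, and the C7-C6 double bond is drawn with its two methyl groups trans to each other. The ketene arm on C7 lies cis to the methyl group on C6. The comparison is of electronic energies in the gas phase; a reaction energy is the difference between the minima at the two ends of the path; the geometries come from B3LYP-D3(BJ)/def2-SVP and stay the same at both levels. At M06-2X/def2-TZVP this step's reaction energy is -0.7 kcal/mol; at ωB97M-V/def2-TZVP it is 3.1 kcal/mol; that is a shift of +3.8 kcal/mol; the reaction energy's sign turns between the two levels. Within the class, over 127 counted steps, the same change of level shifts the reaction energy by +2.6 kcal/mol in the median, by +2.1 kcal/mol to +3.4 kcal/mol in eight of ten; among those counted, this step lies over that span. Given a further step of the class, the class's rule gives that step's reaction energy at ωB97M-V/def2-TZVP as the one at M06-2X/def2-TZVP plus 2.6 kcal/mol, give or take 0.8 kcal/mol, that span's farthest reach from its median; the margin tells how well the one level can stand in for the other in this class, not how accurate either is. Worked on this step, -0.7 kcal/mol plus 2.6 kcal/mol makes 1.9 kcal/mol, where ωB97M-V/def2-TZVP gives 3.1 kcal/mol, 1.2 kcal/mol away, outside the margin; taken over unchanged, the value at M06-2X/def2-TZVP would lie 3.8 kcal/mol from the one at ωB97M-V/def2-TZVP.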